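Student: When this ylide meets the alkyne, what happens along the way to the ring, and how high is the climb?

Let us begin at the reactant end, with the two molecules as drawn. One partner is `C/[N+:1]([CH2-:2])=[CH:6]\C#N`. Its nitrogen N1 carries the formal positive charge and a methyl group. On one side of N1 stands the methylene carbon C2, which carries the formal negative charge; on the other side stands C6, drawn with a double bond to N1 and bearing the cyano group. The other partner is `C[C:7]#[C:4]CO`. Its triple bond joins C7, which bears a methyl group, and C4, which bears the hydroxymethyl group.

Now look at the product, `C[N:1]1[CH2:2][C:7](C)=[C:4](CO)[C@@H:6]1C#N`. C6-C4 forms and C2-C7 forms, so a ring closes that runs through N1, C2, C7, C4 and C6. This ring of the drawn product has five members. The triple bond of the alkyne is drawn as a double bond in the product, inside the ring, and the N1-C6 double bond has become a single bond. The formal charges on N1 and C2 are gone, and C6 has become a stereocentre that still holds the cyano group.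

That leaves several questions which the drawings cannot settle. How high is the barrier? Where on the path does the transition state lie? How do the two new bonds stand relative to each other at that point? Does the path pass through one stage or through several?

Two conventions are needed for what comes next. For the energies, barriers are counted from the complex of the two partners; unless something else is named they are given in electronic energy, in the gas phase, at B3LYP-D3(BJ)/def2-SVP. For the bonds, the bond orders are of Wiberg's kind, in the IAO basis.

We walk the path from the reactant side, and the thing to watch is the pair of distances between the carbon ends of the ylide and the two alkyne carbons. 1% into the stretch of the path in which the bonds change, the electronic energy at B3LYP-D3(BJ)/def2-SVP in the gas phase stands at 3.5 kcal/mol above the complex of the two partners; C6-C4 is 2.81 Å long (bond order 0.05), C2-C7 is 2.78 Å long (0.06).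

Next comes the top of the path, and the question of its place. In the calculation, the transition state lies at 31% of the stretch of the path in which the bonds change. Going by the bonds themselves, judged by how far the bond changes have come, the transition state is early. As for the two new bonds there, C2-C7 and C6-C4 are about equally far along at the transition state.

How high is that top? The computed path has a barrier in electronic energy above the complex of the two partners at B3LYP-D3(BJ)/def2-SVP in the gas phase that comes to 7.1 kcal/mol. Single-point energies on the same geometries yield a barrier in electronic energy above the complex of the two partners at ωB97M-V/def2-TZVP//B3LYP-D3(BJ)/def2-SVP in the gas phase that comes to 8.2 kcal/mol.

On the question of stages, the path has a single stage.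

Beyond the top you can ask when each new bond passes the midpoint of its own change. For one of them, C2-C7 reaches half of its change at 47% of the stretch of the path in which the bonds change. For its companion, C6-C4 reaches half of its change at 55% of that stretch.

Finally, go to the product end of the path and look once more at the same two distances, now inside the ring, and at the energy that goes with them. 97% into the stretch of the path in which the bonds change, the electronic energy at B3LYP-D3(BJ)/def2-SVP in the gas phase stands at 45.5 kcal/mol below the complex of the two partners; C6-C4 is 1.66 Å long (bond order 0.90), C2-C7 is 1.54 Å long (0.97).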